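Which bonds change in this step, and what sits at the reacting atoms?

Begin with the groups on the reacting atoms, which can be read straight off the drawing: `ClC(Cl)(Cl)[C:1]([O:7][C@@H:2](c1ccccn1)[CH:6]=[CH2:5])=[NH:3]>>ClC(Cl)(Cl)[C:1](=[O:7])[NH:3][CH2:5]/[CH:6]=[CH:2]/c1ccccn1`.

As drawn, from left to right, this step is a [3,3]-sigmatropic rearrangement of an allylic imidate to an amide (the Overman type).

Let us go through the reactant atom by atom. C1 carries the trichloromethyl group, a single bond to O7 and a double bond to N3, and N3 bears one hydrogen. O7 is joined on its other side to C2, a stereocentre as drawn. C2 carries one hydrogen, a pyridine ring attached through the ring carbon next to the ring nitrogen, and C6. C6 bears one hydrogen and is double-bonded to C5, a terminal methylene carbon.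

Now the changes. N3-C5 forms, joining the imine nitrogen to that terminal carbon, and O7-C2 breaks. C1-O7 rises to a double bond and N3-C1 drops to a single bond. The product is an amide with C1 as its carbonyl carbon and N3 as its nitrogen. At the other end of the molecule, C2-C6 rises to a double bond and C6-C5 drops to a single bond. This new double bond is drawn E, with the pyridine ring on C2 and the methylene carbon C5 on C6 lying on opposite sides. In the product, C2 is an alkene carbon and no stereocentre.

Barriers are told in electronic energy, at B3LYP-D3(BJ)/def2-SVP; barriers are heights above the reactant at its lowest located minimum; the geometries are those optimised in the gas phase, and a solvent model enters by single-point energies on them.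

In the gas phase this step's barrier is 24.0 kcal/mol; in a conductor-like polarizable continuum model of acetonitrile it is 22.5 kcal/mol: the change of medium shifts the barrier by -1.5 kcal/mol.

Across the 395 steps counted in this class, the barrier shifts by a median of -1.9 kcal/mol, in eight of ten steps by -3.3 kcal/mol to -0.4 kcal/mol; this step is one of the counted; it lies within that span.

With a further step of the class in view, the estimate of the barrier in the conductor-like model of acetonitrile is the value in the gas phase less 1.9 kcal/mol, plus or minus 1.5 kcal/mol, the span's greatest distance from the median; the margin is on the shift alone, not on how true the continuum model is; with 1.5 kcal/mol of margin on 1.9 kcal/mol, eight cases of ten share the sign of the shift, while its size runs from -3.3 kcal/mol to -0.4 kcal/mol.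

With this step's own numbers the rule reads 24.0 kcal/mol less 1.9 kcal/mol, or 22.1 kcal/mol; in the conductor-like model of acetonitrile the calculation finds 22.5 kcal/mol, so that 0.4 kcal/mol lies between the two, inside the margin; with nothing taken off the gap would be 1.5 kcal/mol.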